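Look at what is drawn on the board: `C[B:5](C)[C@H:8]1[CH:7]=[CH:2][CH:9]=[C:6]1c1ccoc1>>C[B:5](C)[C@@H:7]1[CH:8]=[C:6](c2ccoc2)[CH:9]=[CH:2]1`. The forecaster pictured the empty p orbital on boron reaching toward C7 as the bond to C8 stretched.

Before we follow that thought, read the drawing with me. What do you see? You see a five-membered carbon ring with a dimethylboryl group on C8 and a furyl group on C6. C8 is the one ring carbon without a double bond, and C7 and C6 are its two ring neighbours. On the left the double bonds are C7-C2 and C9-C6. On the right boron sits on C7, and the double bonds are C8-C6 and C2-C9. So B5-C7 forms and B5-C8 breaks, while C8-C6 and C2-C9 rise to double bonds and C7-C2 and C9-C6 drop to single bonds. The step drawn here, read from left to right, is a [1,5]-sigmatropic shift of a boryl group around a cyclopentadiene ring.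

What should the saddle point look like to someone holding only these structures? The forecaster pictured a bridged arrangement with boron above the C7-C8 edge, partly bonded to both carbons. The forecaster reasoned that the furyl group would stay conjugated on both sides of the arrow, so that the step should lie close to thermoneutral. The forecaster concluded that such a nearly symmetric step would have a central transition state. It expected the two partial boron-carbon bonds to be of similar length and each to be stretched past a normal single bond without being broken. And the barrier? The forecaster argued that a three-centre interaction would stabilise the bridged geometry and that this would lower the barrier. The forecaster reasoned that tricoordinate boron with its empty orbital would suit this kind of walk.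

Now open the calculation. The saddle point carries a single imaginary frequency of 232i cm-1. Follow the bond that boron leaves: you start from B5-C8 at 1.61 Å at the reactant end of the path, and the optimised saddle point has B5-C8 at 1.80 Å at the transition state. The forecast of 2.04 Å for B5-C8 was 0.24 Å too long.

Now the bond that boron makes. The path ends with B5-C7 at 1.62 Å at the product end of the path, and back at the saddle point you find B5-C7 at 1.75 Å at the transition state. On this bond, the forecast of 2.08 Å for B5-C7 was 0.33 Å too long.

A word on terms: the charges are IAO charges and the bond orders are of Wiberg's kind, in the IAO basis, at B3LYP-D3(BJ)/def2-SVP. How far have the two boron bonds come? The saddle point has a B5-C7 bond order of 0.58 at the transition state and a B5-C8 bond order of 0.51. Along the ring you meet a C8-C6 bond order of 1.27 and a C2-C9 bond order of 1.50. Beside them stand a C7-C2 bond order of 1.25 and a C9-C6 bond order of 1.35. B5-C7 stands at 62% of its change in bond order. B5-C8 stands at 52% of its change in bond order. On average the two forming and breaking bonds stand at 57% of their change in bond order. And the look of the transition state? The blind forecast that the transition state would be central holds: the transition state is central.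

What does the motion over the saddle point involve? Of the stretching of the two forming and breaking bonds in the imaginary mode, B5-C7 makes up 41%. Of the stretching of the two forming and breaking bonds in the imaginary mode, B5-C8 makes up 59%.

Turn to the charges, and take each atom on its own. You begin with B5 with a charge of 0.34 e at the reactant end of the path, and the saddle point has B5 with a charge of 0.27 e at the transition state. For the carbon that boron leaves, you begin with C8 with a charge of -0.24 e at the reactant end of the path, and the saddle point has C8 with a charge of -0.20 e at the transition state. For the carbon that receives boron, you begin with C7 with a charge of -0.15 e at the reactant end of the path, and the saddle point has C7 with a charge of -0.20 e at the transition state.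

How high is the climb, then? You need the ground rules for that: unless something else is named, an energy here is a free energy (low modes after Grimme, 1 atm) at ωB97M-V/def2-TZVP on geometries from B3LYP-D3(BJ)/def2-SVP in the gas phase, and a barrier is counted from the minimum at the reactant end of the path. The step as a whole carries a 2.0 kcal/mol reaction energy in free energy (low modes after Grimme, 1 atm) between the minima at the two ends of the path at ωB97M-V/def2-TZVP//B3LYP-D3(BJ)/def2-SVP in the gas phase. Does a continuum medium move the barrier? Going from the gas phase to the SMD (solvation model based on density) continuum model of acetonitrile at B3LYP-D3(BJ)/def2-SVP, in electronic energy, moves the barrier, counted from the reactant at its lowest located minimum, by 0.2 kcal/mol, which counts as about the same. Going from the gas phase to the SMD (solvation model based on density) continuum model of toluene at B3LYP-D3(BJ)/def2-SVP, in electronic energy, moves the barrier, counted from the reactant at its lowest located minimum, by 0.0 kcal/mol, which counts as about the same.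

Now the barrier itself: on the geometries optimised at B3LYP-D3(BJ)/def2-SVP, the saddle point's and those of the minima on both sides, the barrier in free energy (low modes after Grimme, 1 atm) above the minimum at the reactant end of the path in the gas phase comes to 5.2 kcal/mol at B3LYP-D3(BJ)/def2-SVP, 3.2 kcal/mol at M06-2X/6-31G(d), 5.7 kcal/mol at ωB97X-D/6-311+G(d,p), 4.6 kcal/mol at ωB97X-D/def2-SVP and 4.6 kcal/mol at ωB97M-V/def2-TZVP. The blind forecast of 16.0 kcal/mol for the barrier in free energy (low modes after Grimme, 1 atm) above the minimum at the reactant end of the path at ωB97M-V/def2-TZVP//B3LYP-D3(BJ)/def2-SVP in the gas phase was 11.4 kcal/mol too high.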